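`CC(C)/[CH:6]=[S+:2]/[O-:1].Clc1cccc([CH:4]=[CH2:8])c1>>CC(C)[C@@H:6]1[S:2][O:1][CH2:8][C@H:4]1c1cccc(Cl)c1`

`CC(C)/[CH:6]=[S+:2]/[O-:1].CN(C)C(=O)[CH:4]=[CH2:8]>>CC(C)[C@@H:6]1[S:2][O:1][CH2:8][C@H:4]1C(=O)N(C)C`

Read from left to right, both reactions drawn here are of one class: each is a 1,3-dipolar cycloaddition of a sulfine (a thiocarbonyl oxide) to an alkene.

The single change between the two structures is the group on C4: a 3-chlorophenyl ring in the 3-chlorophenyl member, and a dimethylcarbamoyl group, the dimethylamide carbonyl, in the dimethylcarbamoyl member. That group sits directly on C4, a reacting atom. The sulfine is the same molecule in both members. Its carbon, C6, carries one hydrogen and an isopropyl group and is double-bonded to S2, and S2 carries O1. As drawn, S2 has a positive formal charge and O1 a negative one. The alkene partner in the 3-chlorophenyl member is a chlorinated styrene. In the dimethylcarbamoyl member it is the dimethylamide of acrylic acid. Each partner has the double bond C4-C8, with C8 as its unsubstituted methylene end. In both members, C6-C4 forms and O1-C8 forms. C6-S2 drops to a single bond, and C4-C8 drops to a single bond. Each product is a neutral, saturated five-membered ring, running from C6 through S2, O1, C8 and C4 back to C6. The isopropyl group stays on C6, and the varied group stays on C4.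

Either member's barrier starts from the separated molecules; a gap is called only where it is larger than 1.0 kcal/mol; both levels use one set of geometries, optimised at B3LYP-D3(BJ)/def2-SVP; the numbers compared are electronic energies in the gas phase. Each member's transition state is the exo one; the endo paths are not compared here.

At B3LYP/def2-SVP the barrier is 18.2 kcal/mol for the 3-chlorophenyl member and 17.4 kcal/mol for the dimethylcarbamoyl member; with 0.8 kcal/mol between the two, the barriers are too close to call.

For the 3-chlorophenyl member the barrier at B3LYP-D3(BJ)/def2-SVP is 7.3 kcal/mol, for the dimethylcarbamoyl member it is 5.6 kcal/mol: the two lie 1.7 kcal/mol apart, and the dimethylcarbamoyl member has the lower barrier.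

With the change of level the 3-chlorophenyl member's barrier moves by -10.9 kcal/mol and the dimethylcarbamoyl member's by -11.8 kcal/mol; the gap, the dimethylcarbamoyl member's barrier less the 3-chlorophenyl member's, goes from -0.8 kcal/mol to -1.7 kcal/mol: a move of 0.9 kcal/mol.

Taking the counted pairs of the class together, 436 pairs of 356 reactions, a barrier's move has a median size of 10.2 kcal/mol, a gap's move one of 0.6 kcal/mol, and eight of ten gaps move by no more than 1.1 kcal/mol; the order that is called at B3LYP/def2-SVP, in 280 pairs, stands at B3LYP-D3(BJ)/def2-SVP in 250, is turned round in none and is too close to call in 30; this pair is among those counted.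

Should a further pair of this class come up, the gap at B3LYP-D3(BJ)/def2-SVP is usually found within 1.1 kcal/mol of the gap at B3LYP/def2-SVP; a single barrier is another matter: its median move, 10.2 kcal/mol, is at least twice the gap's, 0.6 kcal/mol; none of these numbers says how accurate either level is.

With 0.9 kcal/mol, the move of this pair's gap lies within the allowance of 1.1 kcal/mol; too close to call at B3LYP/def2-SVP, the pair's order is called at B3LYP-D3(BJ)/def2-SVP: the dimethylcarbamoyl member has the lower barrier.

How often such an estimate holds was counted on some computed cases of the class; for further cases it may hold less often.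

The def2-SVP basis is too small for the bonds of oxidised sulfur. With the geometries unchanged, a better level, ωB97M-V/def2-TZVP, gives barriers of 18.7 kcal/mol for the 3-chlorophenyl member and 17.8 kcal/mol for the dimethylcarbamoyl member.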